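`N#C[c:6]1[cH:4][cH:1]o[cH:8]1.O=C1C=C(Br)C(=O)[CH:9]=[CH:3]1`

Good morning, everyone. Start with the ring of six atoms in which the bonds change: C1, C4, C6, C8, C9 and C3. Here is the step that builds it, as drawn: `N#C[c:6]1[cH:4][cH:1]o[cH:8]1.O=C1C=C(Br)C(=O)[CH:9]=[CH:3]1>>N#C[C:6]1=[CH:4][C@@H:1]2O[C@H:8]1[C@@H:9]1C(=O)C(Br)=CC(=O)[C@H:3]21`. The step drawn here, read from left to right, is a Diels-Alder reaction.

Read the left partner. Its five-membered ring holds an oxygen bonded to C1 and C8, and the cyano group stands on C6. Now the right partner. In its six-membered ring, C3 and C9 are neighbours joined by a double bond, each of them bonded to a carbonyl carbon, and the bromine stands on the ring's other double bond. What must change? Two bonds form, C1-C3 and C8-C9. C4-C6 rises to a double bond, while C1-C4, C6-C8 and C3-C9 each drop to a single bond. The oxygen stays on C1 and C8 as a bridge in the product. At the saddle point the arrangement is endo: the rest of the dienophile's ring, the ring that holds C3 and C9, points towards the diene's two inner carbons, C4 and C6.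

So how high is the barrier? And when you say "the barrier", which number do you mean? What happens to it as you change the kind of energy, and what happens as you change the level?

First, the convention: unless something else is named, an energy here is an electronic energy at ωB97M-V/def2-TZVP on geometries from B3LYP-D3(BJ)/def2-SVP in the gas phase and a barrier is counted from the separated molecules. In those terms, this step has a barrier that comes to 16.5 kcal/mol in electronic energy above the separated molecules at ωB97M-V/def2-TZVP//B3LYP-D3(BJ)/def2-SVP in the gas phase.

Now walk through the kinds of energy. Bring in the zero-point energy, and you reach a barrier that comes to 17.5 kcal/mol in electronic energy with zero-point energy above the separated molecules at ωB97M-V/def2-TZVP//B3LYP-D3(BJ)/def2-SVP in the gas phase.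

What is the next kind? The enthalpy of activation is the difference in heat content between the saddle point and the separated molecules at constant pressure. For this step the calculation arrives at a barrier that comes to 17.0 kcal/mol in enthalpy above the separated molecules at ωB97M-V/def2-TZVP//B3LYP-D3(BJ)/def2-SVP in the gas phase.

Free energy is next, and here you meet a barrier that comes to 31.1 kcal/mol in free energy (harmonic, 1 atm) above the separated molecules at ωB97M-V/def2-TZVP//B3LYP-D3(BJ)/def2-SVP in the gas phase. Treat the low modes differently, and the figure is a barrier that comes to 31.9 kcal/mol in free energy (low modes after Grimme, 1 atm) above the separated molecules at ωB97M-V/def2-TZVP//B3LYP-D3(BJ)/def2-SVP in the gas phase.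

What about the standard state? Change it in the harmonic treatment, and you find a barrier that comes to 29.2 kcal/mol in free energy (harmonic, 1 M) above the separated molecules at ωB97M-V/def2-TZVP//B3LYP-D3(BJ)/def2-SVP in the gas phase. Change it with the low modes after Grimme, and you find a barrier that comes to 30.0 kcal/mol in free energy (low modes after Grimme, 1 M) above the separated molecules at ωB97M-V/def2-TZVP//B3LYP-D3(BJ)/def2-SVP in the gas phase.

Now return to electronic energy, keep the structures and vary the level. Here they are side by side: one set of structures, the saddle point and the minima on both sides as optimised at B3LYP-D3(BJ)/def2-SVP, gives a barrier in electronic energy above the separated molecules in the gas phase of 13.3 kcal/mol at B3LYP-D3(BJ)/def2-SVP, 17.5 kcal/mol at B3LYP-D3(BJ)/def2-TZVP, 12.3 kcal/mol at PBE0-D3(BJ)/def2-TZVP, 18.9 kcal/mol at ωB97X-D/def2-TZVP and 16.5 kcal/mol at ωB97M-V/def2-TZVP.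

Take the geometry's own level as your yardstick. To begin, set against B3LYP-D3(BJ)/def2-SVP, B3LYP-D3(BJ)/def2-TZVP//B3LYP-D3(BJ)/def2-SVP raises the barrier, counted from the separated molecules, by 4.2 kcal/mol; both barriers are in electronic energy in the gas phase. Next, set against B3LYP-D3(BJ)/def2-SVP, PBE0-D3(BJ)/def2-TZVP//B3LYP-D3(BJ)/def2-SVP moves the barrier, counted from the separated molecules, by 1.0 kcal/mol: the two values count as about the same; both barriers are in electronic energy in the gas phase. Finally, set against B3LYP-D3(BJ)/def2-SVP, ωB97X-D/def2-TZVP//B3LYP-D3(BJ)/def2-SVP raises the barrier, counted from the separated molecules, by 5.6 kcal/mol; both barriers are in electronic energy in the gas phase.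

And where does the step lead? The step has a reaction energy of 2.1 kcal/mol in electronic energy between the minima at the two ends of the path at B3LYP-D3(BJ)/def2-SVP in the gas phase. The path shows a reaction energy of -4.3 kcal/mol in electronic energy between the minima at the two ends of the path at ωB97M-V/def2-TZVP//B3LYP-D3(BJ)/def2-SVP in the gas phase.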